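What happens when acetic acid and this alkyne ketone react in one step, and how high is the pass they must cross?

Begin with what the drawing shows: `O=[C:5]([OH:6])[CH3:3].C#[C:2][C:8](C)=O>>O=[C:5]=[CH2:3].C#[CH:2].C[C:8](=O)[OH:6]`. On the left stands `CC(=O)O`. Its carbon C5 bears a carbonyl oxygen and the hydroxyl oxygen O6, and next to C5 sits the methyl carbon C3, which carries H3 among its three hydrogens. Its partner is `C#[C:2][C:8](C)=O`. The carbonyl carbon C8 of this molecule bears a methyl group and is joined to C2, the inner carbon of a terminal triple bond. On the right stand `[CH2:3]=[C:5]=O`, which is ketene, then `C#[CH:2]` and `CC(=O)O`. Follow the labels and you see that the last of these is a new molecule of the acid: C8 keeps its methyl group and its carbonyl oxygen and now carries O6 with that oxygen's hydrogen. H3 ends up on C2.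

Two bonds must form: H3-C2 and O6-C8. Three must break: C3-H3, C5-O6 and C8-C2. C3-C5 rises to a double bond, as the drawn ketene has it. At the transition state the reacting atoms form a ring of six atoms: C3, H3, C2, C8, O6 and C5.

What would one expect from these structures alone? The forecaster reasoned that the hydrogen on C3 should be only weakly acidic and that C5-O6 should be a strong bond. The forecaster argued that ketene would be a high-energy product, so the reaction should be strongly uphill and the transition state should sit close to the product side. The forecaster thought that C8 should be a good electrophile, so the attack of O6 on C8 and the loosening of C8-C2 should come first. The carbon C2 would then be strongly basic and would pull H3 off C3 only afterwards. The forecaster assumed that H3 would leave C3 a little ahead of its arrival at C2. The forecaster concluded that one transition state would be crossed in two stages, and that it would lie late.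

Now to the calculation. For the energies to come, barriers are counted from the complex of the two partners; unless something else is named they are given in electronic energy, in the gas phase, at B3LYP-D3(BJ)/def2-SVP. For the bonds, bond orders are Wiberg bond orders in the IAO basis.

Take the five bonds that change and look at them near the start of the stretch of the path where they change. 2% into the stretch of the path in which the bonds change, the electronic energy at B3LYP-D3(BJ)/def2-SVP in the gas phase stands at 25.5 kcal/mol above the complex of the two partners; H3-C2 is 2.25 Å long (bond order 0.02), O6-C8 is 2.32 Å long (0.05), C3-H3 is 1.11 Å long (0.91), C5-O6 is 1.36 Å long (1.05), C8-C2 is 1.56 Å long (0.94).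

Next, look for the top of the pass. The transition state lies at 47% of the stretch of the path in which the bonds change. At that saddle point, keep your eye on H3 between C3 and C2, and on O6 between C5 and C8. 47% into the stretch of the path in which the bonds change, the electronic energy at B3LYP-D3(BJ)/def2-SVP in the gas phase stands at 86.0 kcal/mol above the complex of the two partners; H3-C2 is 1.16 Å long (bond order 0.74), O6-C8 is 2.00 Å long (0.29), C3-H3 is 1.83 Å long (0.15), C5-O6 is 1.49 Å long (0.79), C8-C2 is 2.18 Å long (0.26). The point at 47% of that stretch is not the path's end: its energy stands 61.1 kcal/mol above the minimum at the product end of the path. The whole step carries a reaction energy in electronic energy between the minima at the two ends of the path at B3LYP-D3(BJ)/def2-SVP in the gas phase that comes to 24.9 kcal/mol.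

How high is the pass? The crossing costs a barrier in electronic energy above the complex of the two partners at B3LYP-D3(BJ)/def2-SVP in the gas phase that comes to 86.0 kcal/mol. Beside it stands a barrier in electronic energy above the complex of the two partners at ωB97M-V/def2-TZVP//B3LYP-D3(BJ)/def2-SVP in the gas phase that comes to 91.4 kcal/mol. On the height of the pass, the blind forecast of 58.0 kcal/mol for the barrier in electronic energy above the complex of the two partners at B3LYP-D3(BJ)/def2-SVP in the gas phase was 28.0 kcal/mol too low. The blind forecast that the transition state would be late does not hold: judged by how far the bond changes have come, the transition state is central.

Do the bonds change together or one after the other? The forecast that the path would run in two stages does not hold: along the path the bonds change in one stage. For the hydrogen in transit, the forecast that C3-H3 would change before H3-C2 along the path does not hold: along the path C3-H3 and H3-C2 change together. Here are its two bonds: C3-H3 reaches half of its change at 30% of the stretch of the path in which the bonds change, and H3-C2 reaches half of its change at 31% of that stretch. Now turn to the two bonds of O6. C5-O6 reaches half of its change at 65% of that stretch, and O6-C8 reaches half of its change at 64% of that stretch. The forecast that O6 would attack C8 before H3 left C3 does not hold: along the path O6-C8 lags behind the transfer of H3. That leaves the carbon-carbon bond that breaks. C8-C2 reaches half of its change at 31% of that stretch. Along the path C3-H3 changes before C5-O6. Along the path O6-C8 lags behind C8-C2.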